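Bonds first: what has to be made, what has to be broken, and between which named atoms, in `COC(=O)C[CH2:5][S:7][S@:4](C(C)(C)C)=[O:2]>>COC(=O)C[CH:5]=[S:7].CC(C)(C)[S:4][OH:2]`? As drawn, from left to right, this step is a syn elimination of a thiosulfinate over five centres, giving a thiocarbonyl compound and a sulfenic acid. Read across the arrow and you have your answer: H5-O2 forms, H5-C5 breaks and S7-S4 breaks. What is the reactant, `COC(=O)C[CH2:5][S:7][S@@:4](=[O:2])C(C)(C)C`? It is a methyl ester with a sulfur-sulfur unit on its chain. C5 is a methylene carbon: it bears H5, a second hydrogen, S7, and the methylene group beside the ester carbon. S4 bears O2 and a tert-butyl group, and you will see that it is drawn as a stereocentre. Now the product side. What becomes of C5 and S7? You find them in the thiocarbonyl compound `COC(=O)C[CH:5]=[S:7]`, where C5-S7 rises to a double bond and C5 bears one hydrogen. And S4? It stands in the sulfenic acid `CC(C)(C)[S:4][OH:2]`, bonded to the tert-butyl group and to O2, and S4-O2 drops to a single bond. H5 passes from C5 to O2. At the transition state, H5, C5, S7, S4 and O2 form a ring of five atoms. The energies are electronic, in the gas phase; each reaction energy is taken between the separate, relaxed molecules of the two sides; the two levels differ in how the energy is computed, not in the structures: the geometries are those of B3LYP-D3(BJ)/def2-SVP. This step's reaction energy reads 20.3 kcal/mol at B3LYP-D3(BJ)/def2-SVP and 22.6 kcal/mol at ωB97M-V/def2-TZVP: the reaction energy shifts by +2.3 kcal/mol. Within the class, over 96 counted steps, shifts run from +2.8 kcal/mol to +6.2 kcal/mol in eight cases of ten, with a median of +4.5 kcal/mol; this step, one of those counted, lies under that span. On a further step of the class, its reaction energy at B3LYP-D3(BJ)/def2-SVP plus 4.5 kcal/mol stands for the one at ωB97M-V/def2-TZVP, with a margin of 1.7 kcal/mol, that span's farthest reach from its median; what the margin covers is the shift's spread among the counted steps, not the error of either level. On this step: 20.3 kcal/mol plus 4.5 kcal/mol gives 24.8 kcal/mol; the calculation at ωB97M-V/def2-TZVP has 22.6 kcal/mol; the two values lie 2.2 kcal/mol apart, outside the margin; without the median shift the two values lie 2.3 kcal/mol apart.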